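`C[S:9]Cc1c(F)c(F)c(F)c(F)c1F.C[CH2:8][Br:2]`

Let us begin with what sits on the reacting atoms. S9 carries a methyl group and a methylene group, and that methylene leads to a benzene ring. The ring has six carbons, and five of them carry fluorine. C8 is a methylene carbon with a methyl group on one side and Br2 on the other. On the board we write `C[S:9]Cc1c(F)c(F)c(F)c(F)c1F.C[CH2:8][Br:2]>>C[S@+:9](Cc1c(F)c(F)c(F)c(F)c1F)[CH2:8]C.[Br-:2]`. The step drawn here, read from left to right, is a bimolecular alkylation of a sulfide by an alkyl halide to a sulfonium salt. Reading the two sides, we see that S9-C8 forms and C8-Br2 breaks. On the right S9 has three carbons on it and a formal positive charge, and Br2 stands alone as bromide with a formal negative charge.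

What would we expect from these structures alone? The forecaster reasoned that the five fluorines would pull electron density away through the ring and the methylene. That should leave the sulfur lone pair somewhat less available and raise the barrier relative to a simple sulfide. The forecaster judged that a primary carbon and a good bromide leaving group would give the barrier of an ordinary backside substitution. The forecaster pictured a single event with one saddle and no intermediate, so the path should run in one stage. The forecaster assumed that the ions would be only moderately stabilised, so the transition state should be late. The forecaster argued that C8-Br2 would change earlier along the path than S9-C8.

Now we turn to the calculation. The level is B3LYP-D3(BJ)/ma-def2-SVP (with p functions on hydrogen) in a conductor-like polarizable continuum model of acetonitrile and the energies are given in electronic energy, unless something else is named; a barrier is counted from the complex of the two partners; the geometries were optimised in that medium too. By bond order is meant the Wiberg bond order in the IAO basis, by charge the IAO charge.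

Where does the transition state lie? The transition state comes at 50% of the stretch of the path in which the bonds change. We put our eye on S9-C8 and C8-Br2. 50% into the stretch of the path in which the bonds change, the electronic energy at B3LYP-D3(BJ)/ma-def2-SVP (with p functions on hydrogen) in a conductor-like polarizable continuum model of acetonitrile stands at 18.3 kcal/mol above the complex of the two partners; S9-C8 is 2.51 Å long (bond order 0.38), C8-Br2 is 2.60 Å long (0.42). The blind forecast that the transition state would be late does not hold: the two forming and breaking bonds have made 48% of their change in bond order at the transition state, on average: by that measure (under 40% early, over 60% late) it is central; where it lies on the way, in per cent of the stretch, is another measure. On the sequence of the two bonds, the blind forecast that C8-Br2 would change before S9-C8 along the path has the numbers leaning in its favour: the bond orders at the transition state put C8-Br2 ahead, though the lead is not wide enough on every measure for a firm call.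

How high is the barrier? We write down a 23.8 kcal/mol barrier in electronic energy above the complex of the two partners at ωB97M-V/def2-TZVP//B3LYP-D3(BJ)/ma-def2-SVP (with p functions on hydrogen) in a conductor-like polarizable continuum model of acetonitrile. Beside it stands an 18.3 kcal/mol barrier in electronic energy above the complex of the two partners at B3LYP-D3(BJ)/ma-def2-SVP (with p functions on hydrogen) in a conductor-like polarizable continuum model of acetonitrile. The blind forecast of 23.0 kcal/mol for the barrier in electronic energy above the complex of the two partners at B3LYP-D3(BJ)/ma-def2-SVP (with p functions on hydrogen) in a conductor-like polarizable continuum model of acetonitrile was 4.7 kcal/mol too high.

As for the shape of the path, the blind forecast that the path would run in one stage holds: the path runs in one stage.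

Then we read S9-C8 and C8-Br2 again. 98% into the stretch of the path in which the bonds change, the electronic energy at B3LYP-D3(BJ)/ma-def2-SVP (with p functions on hydrogen) in a conductor-like polarizable continuum model of acetonitrile stands at 4.3 kcal/mol above the complex of the two partners; S9-C8 is 1.97 Å long (bond order 0.88), C8-Br2 is 3.05 Å long (0.04). The point at 98% of that stretch is not the path's end: its energy stands 9.6 kcal/mol above the minimum at the product end of the path. The calculation gives a reaction energy of -5.3 kcal/mol in electronic energy between the minima at the two ends of the path at B3LYP-D3(BJ)/ma-def2-SVP (with p functions on hydrogen) in a conductor-like polarizable continuum model of acetonitrile.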